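`CN(Cc1cccc(F)c1)[C@H]1[C@H]2[C@@H]3C[C@H]4[C@H]5[C@@H]3[C@@H]1[C@H]5[C:2](=[O:1])[C@H]42.[IrH+:3]<-1<-2<-3<-45(<-[NH2:6]CC[N:7]5S(=O)(c5ccc(C)cc5)=O)<-[cH]5[cH]1[cH-]2[cH]3[cH]45`

Start with what stays the same on both sides of the step: a caged carbon skeleton, whose amine nitrogen carries a methyl and a fluorobenzyl group, and the tolyl sulfonyl group on N7. Now look at the step itself: `CN(Cc1cccc(F)c1)[C@H]1[C@H]2[C@@H]3C[C@H]4[C@H]5[C@@H]3[C@@H]1[C@H]5[C:2](=[O:1])[C@H]42.[IrH+:3]<-1<-2<-3<-45(<-[NH2:6]CC[N:7]5S(=O)(c5ccc(C)cc5)=O)<-[cH]5[cH]1[cH-]2[cH]3[cH]45>>CN(Cc1cccc(F)c1)[C@H]1[C@H]2[C@@H]3C[C@H]4[C@H]5[C@@H]3[C@@H]1[C@H]5[C@@H:2]([OH:1])[C@H]42.[Ir+:3]<-1<-2<-3<-45(<-[cH]6[cH]4[cH-]3[cH]1[cH]62)[NH:6]CC[N:7]5S(=O)(c1ccc(C)cc1)=O`. The step is the reduction of a carbonyl group by an iridium hydride and the amine bound beside it. On the cage, C2 begins as a ketone carbon joined to O1 and ends as an alcohol carbon with a defined configuration. As the drawing has it, C2-H3 and O1-H6 form while Ir3-H3 and N6-H6 break. Both energies and geometries rest on OrbMol v2, which is a neural network potential. What sits on the metal? The ligands of Ir3 at the start include cyclopentadienyl and a tosylated ethylenediamine. Inside that diamine, N6 begins with H6 and another hydrogen, and it ends with that other hydrogen alone, still attached to Ir3.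

How do you read the marks around Ir3? Arrows in the drawing mark ligand atoms that lend electrons to the metal, and arrows from neighbouring carbons stand for one side-on hold. What charge does the whole assembly carry? The charges drawn on the metal and on its ring cancel, and the complex is neutral. And how do the partners lie? At the start and at the end the two drawn molecules lie together as a single complex.

The drawing gives you the bonds and leaves the journey open. How far does each hydrogen travel, in what order, and at what cost? Take H3 on its way from metal to carbon. Ir3-H3 passes from 1.58 Å before the step to 1.84 Å in the transition structure, and C2-H3 passes from 1.25 Å in the transition structure to 1.10 Å after the step. Now take H6, on its way from nitrogen to oxygen. N6-H6 is 1.02 Å before the step and 1.23 Å in the transition structure, and O1-H6 is 0.98 Å after the step. The saddle-point length of O1-H6 is left out, as the method fixes it less well. What, then, is the order of events? The hydride still bridges metal and carbon at the saddle point, nearer to carbon, while the proton is on the move. How do the moving hydrogens line up with their partners? The angle Ir3-H3-C2 measures 154° in the transition structure, and the angle N6-H6-O1 is 166° in the transition structure. What happens to the carbonyl meanwhile? O1-C2 comes to 1.32 Å at the saddle point, against 1.21 Å before the step and 1.41 Å after the step. And the nitrogens on the metal? Ir3-N6 moves from 2.14 Å before the step to 2.08 Å in the transition structure and to 1.97 Å after the step, and Ir3-N7 moves from 2.09 Å through 2.07 Å at the saddle point to 1.99 Å.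

Now for the cost. OrbMol v2 aims to copy ωB97M-V/def2-TZVPD, and a small network trained at that level on similar steps corrected its electronic energies. Electronic energies include no zero-point energy, while a hydrogen moves in this step. The zero is the starting form, with gas-phase electronic energy. The path runs through a saddle point 25.4 kcal/mol above the start. The start is one located arrangement of the partners, in one conformer, which need not be the lowest. And where does it end? Counted from the start, the final form is 11.0 kcal/mol higher. Seen from that final form, the saddle point presents a return barrier of 14.4 kcal/mol.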